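Every member starts from the same azide, `[N-:8]=[N+:5]=[N:1]c1ccc(C(F)(F)F)cc1`, whose chain of three nitrogens carries the labels N1, N5 and N8. N1 bears the aryl ring, and that ring holds a trifluoromethyl group para to N1. N8 is the free end of the chain. The partner is a terminal alkyne, and the reaction as drawn for the 3-furyl member is `FC(F)(F)c1ccc([N:1]=[N+:5]=[N-:8])cc1.c1cc([C:2]#[CH:6])co1>>FC(F)(F)c1ccc(-[n:1]2[n:5][n:8][cH:6][c:2]2-c2ccoc2)cc1`. In every alkyne C6 carries the hydrogen and C2 carries the group that varies.

What are the four groups on C2? The alkynes are `[CH:6]#[C:2]c1ccoc1` with the 3-furyl group, `[CH:6]#[C:2]c1ccco1` with the 2-furyl group, `[CH:6]#[C:2]CC(=O)OC` with the (methoxycarbonyl)methyl group and `[CH:6]#[C:2]c1ccncc1` with the 4-pyridyl group. Three of them put a ring carbon directly on C2. The 2-furyl group is bound through the ring carbon next to the oxygen, and the 3-furyl group through a ring carbon with one atom between it and the oxygen. The 4-pyridyl group is bound through the carbon opposite the ring nitrogen. The fourth member stands apart: a methylene sits on C2, and the ester group hangs on that methylene.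

Which bonds change? In all four members N1-C2 forms and N8-C6 forms, both in the same step. The aryl ring on N1 and the varied group on C2 end up on neighbouring ring atoms. The product holds a new five-membered ring of three nitrogens and two carbons.

What would the structures alone lead one to expect for the barriers? The forecaster reasoned that the trifluoromethyl group would make the azide the electron-poor partner. It reasoned that a donating, conjugating group on C2 would then ease the cycloaddition most. The forecaster judged that the 2-furyl group would be the strongest donor and would give the lowest barrier. The 3-furyl group was expected to donate less through the ring oxygen and to follow closely. The forecaster argued that the 4-pyridyl group would keep some benefit of conjugation but would help less against an azide already poor in electrons. The forecaster reasoned that the methylene would leave the ester group with no conjugation to the triple bond; it thought that this alkyne would act as a plain alkyl alkyne with the highest barrier. The forecaster expected that the barriers would rise from the 2-furyl member through the 3-furyl and 4-pyridyl members to the (methoxycarbonyl)methyl member.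

How high are the barriers in the calculation? What follows is electronic energy at ωB97M-V/def2-TZVP on geometries from B3LYP-D3(BJ)/def2-SVP in the gas phase, with each barrier counted from the complex of the two partners, wherever nothing else is named. The blind forecast that the barriers would rise in the order the 2-furyl member, the 3-furyl member, the 4-pyridyl member and the (methoxycarbonyl)methyl member does not hold: in rising order of the barrier in electronic energy above the complex of the two partners at ωB97M-V/def2-TZVP//B3LYP-D3(BJ)/def2-SVP in the gas phase: the (methoxycarbonyl)methyl member, 24.7 kcal/mol; the 2-furyl member, 25.9 kcal/mol, and the 4-pyridyl member, 26.2 kcal/mol, and the 3-furyl member, 26.8 kcal/mol, about the same. The series covers a range of 2.1 kcal/mol between the lowest and the highest value of the barrier in electronic energy above the complex of the two partners at ωB97M-V/def2-TZVP//B3LYP-D3(BJ)/def2-SVP in the gas phase in the series.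

What about the energy of the full step? The calculation gives a reaction energy for the 3-furyl member of -62.8 kcal/mol in electronic energy between the minima at the two ends of the path at ωB97M-V/def2-TZVP//B3LYP-D3(BJ)/def2-SVP in the gas phase. Beside it stands a reaction energy for the 2-furyl member of -63.4 kcal/mol in electronic energy between the minima at the two ends of the path at ωB97M-V/def2-TZVP//B3LYP-D3(BJ)/def2-SVP in the gas phase. The ester group on its methylene comes with a reaction energy for the (methoxycarbonyl)methyl member of -64.4 kcal/mol in electronic energy between the minima at the two ends of the path at ωB97M-V/def2-TZVP//B3LYP-D3(BJ)/def2-SVP in the gas phase. The ring with the nitrogen comes with a reaction energy for the 4-pyridyl member of -62.0 kcal/mol in electronic energy between the minima at the two ends of the path at ωB97M-V/def2-TZVP//B3LYP-D3(BJ)/def2-SVP in the gas phase.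

Next comes the transition state itself. The charges are IAO charges and the bond orders are of Wiberg's kind, in the IAO basis, at B3LYP-D3(BJ)/def2-SVP. The transition state is early in all four members. Take the bond to the aryl-bearing nitrogen: in rising order of the length of N1-C2 at the transition state: the (methoxycarbonyl)methyl member, 2.26 Å; the 4-pyridyl member, 2.30 Å; the 2-furyl member, 2.34 Å, and the 3-furyl member, 2.34 Å, about the same. At the other end of the azide, in rising order of the length of N8-C6 at the transition state: the 2-furyl member, 2.04 Å, and the 4-pyridyl member, 2.04 Å, and the 3-furyl member, 2.05 Å, about the same; the (methoxycarbonyl)methyl member, 2.09 Å.

What sits on the two alkyne carbons at that point? The optimised structures show C2 with a charge of 0.01 e at the transition state of the 3-furyl member, next to C6 with a charge of -0.20 e. Then there is C2 with a charge of -0.01 e at the transition state of the 2-furyl member, beside C6 with a charge of -0.18 e. The ester-bearing alkyne has C2 with a charge of 0.01 e at the transition state of the (methoxycarbonyl)methyl member, with C6 with a charge of -0.21 e. The pyridine-type ring goes with C2 with a charge of -0.01 e at the transition state of the 4-pyridyl member and C6 with a charge of -0.19 e.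

And the two azide atoms that take up the new bonds? Here stand N1 with a charge of -0.20 e at the transition state of the 3-furyl member and N8 with a charge of -0.13 e. Alongside come N1 with a charge of -0.19 e at the transition state of the 2-furyl member and N8 with a charge of -0.13 e. The ester-bearing partner brings N1 with a charge of -0.20 e at the transition state of the (methoxycarbonyl)methyl member and N8 with a charge of -0.12 e. The remaining pair is N1 with a charge of -0.19 e at the transition state of the 4-pyridyl member and N8 with a charge of -0.13 e.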